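The bonds to deal with in `N#CC[C@@H:8]1[CH2:7][CH2:4][C:3]1=O>>N#CC[CH:8]=[CH2:7].O=[C:3]=[CH2:4]` are C4-C7 and C8-C3: both break, and no bond forms between any of the labelled atoms.

The step drawn here, read from left to right, is a [2+2] cycloreversion of a cyclobutanone to a ketene and an alkene.

Start with the left-hand side, which is a single molecule built around a ring of four carbons. Going round the ring, C3 is joined to C4, C4 to C7, C7 to C8, and C8 back to C3. C3 is the ketone carbon: it carries the carbonyl oxygen and no hydrogen, and its other two bonds are the ring bonds to C4 and C8. C4 and C7 are plain methylene carbons, each with two hydrogens. C8 is the one substituted ring carbon. It bears one hydrogen and a cyanomethyl group, which is a methylene carbon carrying the cyano group. With four different groups around it, C8 is a stereocentre as drawn. The cyano group itself stands outside the list of changing bonds.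

The two bonds that break share no atom: C4-C7 joins the two methylene carbons, and C8-C3 joins the substituted carbon to the ketone carbon. That cuts the ring into two pieces of two carbons each, and the right-hand side is two molecules. C4-C3 rises to a double bond, which gives the ketene, where C3 bears the oxygen and C4 its two hydrogens. C7-C8 rises to a double bond, which gives the alkene, where C7 is a terminal methylene and C8 bears its hydrogen and the cyanomethyl group, with the stereocentre gone.

Both barriers count from the reactant at its lowest located minimum, at B3LYP-D3(BJ)/def2-SVP in the gas phase, with geometries and harmonic frequencies of that level; in this class one molecule passes through the saddle point.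

Added here is the change in zero-point energy, the energy that a molecule's vibrations keep even at absolute zero.

This reaction's barrier: 52.8 kcal/mol in electronic energy, 50.3 kcal/mol with zero-point energy; the correction is -2.5 kcal/mol.

44 reactions counted for the class: a median correction of -2.2 kcal/mol, four in five between -2.6 kcal/mol and -2.0 kcal/mol.

Among these reactions a correction of -2.2 kcal/mol brought the electronic barrier to the one with zero-point energy, within a margin of 0.4 kcal/mol, in at least four cases in five.

Here: 50.6 kcal/mol with the median correction, 50.3 kcal/mol by the calculation: 0.3 kcal/mol apart, inside the margin.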